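The bonds to make and break sit in `FC(F)(F)[C:2]1=[C:1](C(F)(F)F)[C@@:7]2(c3ccc(Br)cc3)O[C@@H:8]1[CH:3]=[CH:4]2>>FC(F)(F)[C:2]#[C:1]C(F)(F)F.Brc1ccc(-[c:7]2o[cH:8][cH:3][cH:4]2)cc1`: C7-C1 and C8-C2 have to break, and no link between two separate atoms has to be made. As drawn, from left to right, this step is a retro-Diels-Alder loss of an alkyne from a 7-oxanorbornadiene to a furan.

One molecule goes in and two come out. The reactant is bicyclic: a six-membered carbon ring with a single oxygen bridge across it. C7 and C8 are the two bridgehead carbons, and the oxygen is joined to both of them. The bridgeheads differ: C7 carries a para-bromophenyl group and no hydrogen, while C8 carries a hydrogen. Two carbon bridges of two atoms each run between them. In one bridge, C1 and C2 are joined by a double bond, and each bears a trifluoromethyl group; C1 is attached to C7, and C2 to C8. In the other bridge, C3 and C4 are joined by a double bond, and each bears a hydrogen; C4 is attached to C7, and C3 to C8.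

When C7-C1 and C8-C2 break, C1 and C2 leave as a separate molecule. C2-C1 rises to a triple bond, and each of these two carbons now bears that triple bond and its trifluoromethyl group. In the other fragment, C7-C4 rises to a double bond, C3-C8 rises to a double bond, and C4-C3 drops to a single bond. The furan ring is a five-membered one of four carbons and the oxygen, with two double bonds. The aryl group stays on C7, beside the oxygen, and no bond to the aryl ring changes.

Electronic energies in the gas phase, barriers from the reactant at its lowest located minimum; both levels on geometries from B3LYP-D3(BJ)/def2-SVP. From B3LYP-D3(BJ)/def2-SVP to ωB97M-V/def2-TZVP this step's barrier goes from 28.4 kcal/mol to 35.6 kcal/mol: by +7.2 kcal/mol. The 153 steps of its class computed alike show +5.4 kcal/mol in the median for that change, eight of ten between +3.9 kcal/mol and +7.1 kcal/mol: this step lies over the upper end of that span. What to allow for on a next step of this class computed alike: 1.7 kcal/mol around the barrier at B3LYP-D3(BJ)/def2-SVP with the class's median added, as in eight of ten or more of these steps. This step's own sum, 33.8 kcal/mol, misses its barrier at ωB97M-V/def2-TZVP by 1.8 kcal/mol: more than the allowance.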